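Bonds to make and break, read off `[H]/N=C1\O[C@H](C)[C@@H:1]1[NH2:3]>>C[C@H]1OC(=N)[C-:1]1[NH3+:3]`: N3-H1 forms, C1-H1 breaks. This step is classed by the bonds that change in it: a hydrogen-nitrogen bond forms and a carbon-hydrogen bond breaks; the other members are steps that start from one molecule, taken from two public data sets and computed anew, that share this pattern. Membership goes by the changing bonds and by which of them share an atom, not by what else the molecule bears; the largest member has 9 non-hydrogen atoms.

The reactant `[H]/N=C1\O[C@H](C)[C@@H:1]1[NH2:3]` is a single neutral molecule with no formal charges, built on a four-membered ring of three carbons and one oxygen. Going round from the oxygen: a ring carbon carrying an exocyclic imine, whose nitrogen bears one hydrogen; then C1; then a ring carbon carrying a methyl group and one hydrogen, bonded back to the oxygen. That methyl-bearing carbon is a drawn stereocentre, and C1 is another one. C1 has four different neighbours: its two ring partners, N3 and H1. H1 is the one hydrogen on C1. N3 is the nitrogen of an amino group, with two hydrogens of its own and a single bond to C1. C1 and N3 are directly bonded to each other, and the hydrogen that changes partner is attached to C1 in the reactant.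

In the product `C[C@H]1OC(=N)[C-:1]1[NH3+:3]` the former H1 stands on N3, which now bears three hydrogens and a formal plus charge as an ammonium group. C1 now bears no hydrogen, three bonds, a formal minus charge and no stereo mark. The two formal charges stand on directly bonded atoms, and the molecule as drawn is neutral overall.

One level throughout, B3LYP-D3(BJ)/def2-SVP, geometries and harmonic frequencies included; 298.15 K, an ideal gas at 1 atm; in this class one molecule passes through the saddle point; each barrier is taken from the minimum at the reactant end of the path. A Gibbs free energy of activation adds to the electronic barrier the changes in zero-point energy, thermal enthalpy and, times minus the temperature, entropy. This step's barrier: 74.8 kcal/mol in electronic energy, 71.0 kcal/mol in free energy; the correction is -3.8 kcal/mol. By itself the entropy term is -0.1 kcal/mol: on one molecule's way to the saddle point, translation and nearly all rotation stay as they were. In the 197 steps counted for this class the median correction is -3.7 kcal/mol, four in five from -4.4 kcal/mol to -3.0 kcal/mol; this step's correction lies inside that range. With only the electronic barrier of a further step in hand: take off 3.7 kcal/mol, keep 0.7 kcal/mol as margin; at least four of five counted steps lay inside. Here: 74.8 kcal/mol less 3.7 kcal/mol leaves 71.1 kcal/mol, against 71.0 kcal/mol computed: 0.1 kcal/mol apart, inside the margin.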